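`C[n:9]1[n:8][n:4][c:2](-c2ccccc2C2CCC2)[n:5]1`

Start with what hangs on the ring of the starting material: a methyl group on N9, and on C2 a phenyl ring that carries a cyclobutyl group on the carbon next to its point of attachment. The reaction as drawn is `C[n:9]1[n:8][n:4][c:2](-c2ccccc2C2CCC2)[n:5]1>>C[N-:9][N+:5]#[C:2]c1ccccc1C1CCC1.[N:8]#[N:4]`. The step drawn here, read from left to right, is a loss of dinitrogen from a 2-substituted tetrazole to a nitrile imine.

The ring has five atoms, four nitrogens and one carbon, in the order N9, N8, N4, C2, N5, with N5 closing back onto N9. N8 and N4 carry no group of any kind, and each is bonded to ring atoms alone. N5 is bare as well, and it stands between the two substituted atoms, N9 and C2. Two bonds break: C2-N4 and N9-N8. N4 leaves C2 and N8 leaves N9, and the pair N8 and N4, bonded to each other in the ring, departs as dinitrogen, `[N:8]#[N:4]`, drawn with a triple bond N8-N4. In the other product, `C[N-:9][N+:5]#[C:2]c1ccccc1C1CCC1`, C2-N5 is drawn as a triple bond, and C2 has N5 and the aryl ring as its two partners. N5 bears a formal positive charge there. N9 bears a formal negative charge, with the methyl group and N5 as its partners. The starting material is drawn with no formal charges.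

Every barrier is taken from the reactant at its lowest located minimum; a solvent model enters by single points alone, on the geometries optimised in the gas phase; the barriers told here are electronic energies, all at B3LYP-D3(BJ)/def2-SVP. This step's barrier is 42.2 kcal/mol in the gas phase and 43.7 kcal/mol in a conductor-like polarizable continuum model of toluene: a change of +1.5 kcal/mol. Across the 274 steps counted in this class, the median shift of the barrier is +1.7 kcal/mol; eight of ten lie between +0.6 kcal/mol and +2.0 kcal/mol; this step, itself counted, lies within that span. With a further step of the class in view, add 1.7 kcal/mol to the value in the gas phase, and the result estimates that step's barrier in the conductor-like model of toluene; the margin that goes with the estimate is 1.1 kcal/mol, the farthest that the span runs from its median; no error of a continuum model is in that margin, only the spread of the shift; the margin of this class is larger than half of its median shift (1.1 kcal/mol against 1.7 kcal/mol): in eight of ten counted steps the barrier shifts the same way, by +0.6 kcal/mol at one end and +2.0 kcal/mol at the other. This step's barrier by the rule is 42.2 kcal/mol plus 1.7 kcal/mol, which is 43.9 kcal/mol, and the calculation in the conductor-like model of toluene has 43.7 kcal/mol; the gap, 0.2 kcal/mol, lies inside the margin; had nothing been added, 1.5 kcal/mol would lie between the two.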